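Could you walk me through this step and tell me how high its barrier is?

Take the reaction as drawn, `CC(=O)[C:8]1=[CH:7][C@:4]2(c3ccccc3)[CH:5]=[CH:3][C@H:1]1[C:6](=O)[O:2]2>>O=[C:6]=[O:2].CC(=O)[c:8]1[cH:1][cH:3][cH:5][c:4](-c2ccccc2)[cH:7]1`: C4 carries the phenyl group and O2, C1 carries one hydrogen and the carbonyl carbon C6, and the acetyl group sits on C8, the neighbour of C1.

The step drawn here, read from left to right, is a retro-Diels-Alder loss of carbon dioxide from the bicyclic adduct of a 2-pyrone and an alkyne.

The reactant `CC(=O)[C:8]1=[CH:7][C@:4]2(c3ccccc3)[CH:5]=[CH:3][C@H:1]1[C:6](=O)[O:2]2` is a bridged bicycle with C1 and C4 as its bridgeheads. Three bridges of two atoms each join these bridgeheads: C8 and C7, linked by a double bond; C3 and C5, also linked by a double bond; and the lactone bridge of C6 and O2, in which C6 bears a carbonyl oxygen. C7, C5 and C3 each bear one hydrogen. The six carbons C1, C3, C5, C4, C7 and C8 form a six-membered ring, closed in the reactant already.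

Two bonds break, C1-C6 and C4-O2, one at each end of the lactone bridge. That bridge leaves as carbon dioxide, and in it O2-C6 rises to a double bond. What is new in the other product is a benzene ring: C1 and C4 are now ring carbons, C1 with its hydrogen and C4 with its phenyl group, and C1-C3, C1-C8, C5-C4 and C4-C7 gain double-bond character. C7 stands between the ring carbons that bear the acetyl and phenyl groups.

Gas phase, electronic energies, barriers from the reactant at its lowest located minimum; the geometries come from B3LYP-D3(BJ)/def2-SVP.

Between M06-2X/def2-TZVP and ωB97M-V/def2-TZVP this step's barrier moves by -0.8 kcal/mol: from 17.8 kcal/mol to 17.0 kcal/mol.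

The 357 steps of its class computed alike show -0.4 kcal/mol in the median for that change, eight of ten between -0.7 kcal/mol and -0.1 kcal/mol: this step lies under the lower end of that span.

What carries over to a next step computed alike is the barrier at M06-2X/def2-TZVP plus the class's median, with an allowance of 0.3 kcal/mol, as an estimate of the barrier at ωB97M-V/def2-TZVP: eight of ten or more of the counted steps lay inside.

This step's own barriers, 17.8 kcal/mol at M06-2X/def2-TZVP and 17.0 kcal/mol at ωB97M-V/def2-TZVP, differ by 0.8 kcal/mol; the class's median added gives a sum of 17.4 kcal/mol, 0.4 kcal/mol away: outside the allowance.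

This step belongs to the 357 steps counted.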